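Here is the step as drawn: `CC(C)[N+:7]([B-:4](F)(F)[CH2:5][CH:2]=[CH2:9])=[CH2:1]>>CC(C)[N:7]([B:4](F)F)[CH2:1][CH2:9][CH:2]=[CH2:5]`. N7 carries an isopropyl group and a double bond to the methylene carbon C1, and it bears the plus charge. B4 stands next to it, with two fluorine atoms and the minus charge. B4 also holds the allyl chain through C5, then C2, with C2 and C9 double-bonded.

As drawn, from left to right, this step is a transfer of the allyl group from boron to the imine carbon within the adduct of an allylborane with an imine, over a ring of six, giving an aminoborane.

I commit to the bonds. C9-C1 forms. C5-B4 breaks. C9-C2 drops to a single bond. C2-C5 rises to a double bond. N7-C1 drops to a single bond. The chain ends up on C1 through C9, and C5 becomes the terminal methylene.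

The saddle point of this step was optimised at B3LYP-D3(BJ)/def2-SVP, along with the minima on both sides. There the reacting atoms form a ring of six, in a boat. Every other level is a single point on those same structures. Questions stay open for me. How high is the barrier at each level? How far does each level stand from the geometry's own level?

I fix the convention now. Energies are given in electronic energy at B3LYP-D3(BJ)/def2-SVP in the gas phase and a barrier is counted from the reactant at its lowest located minimum, unless something else is named.

I start from the geometry's own level and take the others in turn. In electronic energy in the gas phase, the change from B3LYP-D3(BJ)/def2-SVP to B3LYP/6-31G(d)//B3LYP-D3(BJ)/def2-SVP raises the barrier, counted from the reactant at its lowest located minimum, by 1.8 kcal/mol. I take the next level. In electronic energy in the gas phase, the change from B3LYP-D3(BJ)/def2-SVP to M06-2X/6-311+G(d,p)//B3LYP-D3(BJ)/def2-SVP raises the barrier, counted from the reactant at its lowest located minimum, by 3.2 kcal/mol. I turn to the next one. In electronic energy in the gas phase, the change from B3LYP-D3(BJ)/def2-SVP to PBE0-D3(BJ)/def2-SVP//B3LYP-D3(BJ)/def2-SVP lowers the barrier, counted from the reactant at its lowest located minimum, by 1.1 kcal/mol. The next level keeps that functional and takes another basis set. In electronic energy in the gas phase, the change from B3LYP-D3(BJ)/def2-SVP to PBE0-D3(BJ)/def2-TZVP//B3LYP-D3(BJ)/def2-SVP moves the barrier, counted from the reactant at its lowest located minimum, by 0.6 kcal/mol: the two values count as about the same. One level remains. In electronic energy in the gas phase, the change from B3LYP-D3(BJ)/def2-SVP to ωB97M-V/def2-TZVP//B3LYP-D3(BJ)/def2-SVP raises the barrier, counted from the reactant at its lowest located minimum, by 4.3 kcal/mol.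

Now the barriers themselves, in the same order. Level after level on the same structures (the saddle point and the minima on both sides, from B3LYP-D3(BJ)/def2-SVP), the barrier in electronic energy above the reactant at its lowest located minimum in the gas phase reads 12.5 kcal/mol at B3LYP-D3(BJ)/def2-SVP, 14.3 kcal/mol at B3LYP/6-31G(d), 15.7 kcal/mol at M06-2X/6-311+G(d,p), 11.4 kcal/mol at PBE0-D3(BJ)/def2-SVP, 11.9 kcal/mol at PBE0-D3(BJ)/def2-TZVP and 16.8 kcal/mol at ωB97M-V/def2-TZVP.

My last question is the energy of the whole step, from reactant to product. What does each level give? The geometry's own level gives a -25.1 kcal/mol reaction energy at B3LYP-D3(BJ)/def2-SVP in the gas phase, in electronic energy, between the reactant and the product, each at its lowest located minimum. The next level has a -26.0 kcal/mol reaction energy at B3LYP/6-31G(d)//B3LYP-D3(BJ)/def2-SVP in the gas phase, in electronic energy, between the reactant and the product, each at its lowest located minimum. After it comes a -24.2 kcal/mol reaction energy at M06-2X/6-311+G(d,p)//B3LYP-D3(BJ)/def2-SVP in the gas phase, in electronic energy, between the reactant and the product, each at its lowest located minimum. I then write down a -26.5 kcal/mol reaction energy at PBE0-D3(BJ)/def2-SVP//B3LYP-D3(BJ)/def2-SVP in the gas phase, in electronic energy, between the reactant and the product, each at its lowest located minimum. Beside it I place a -26.0 kcal/mol reaction energy at PBE0-D3(BJ)/def2-TZVP//B3LYP-D3(BJ)/def2-SVP in the gas phase, in electronic energy, between the reactant and the product, each at its lowest located minimum. The final level gives a -25.1 kcal/mol reaction energy at ωB97M-V/def2-TZVP//B3LYP-D3(BJ)/def2-SVP in the gas phase, in electronic energy, between the reactant and the product, each at its lowest located minimum.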